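Which bonds change in this step, and what sits on the atoms that carry them?

Start with the groups on the reacting atoms, which you can read straight off the drawing: `C[N+:6](=[CH2:8])[N-:1]C(=O)C(F)(F)F.CN(C)[CH:2]=[CH2:3]>>CN(C)[C@H:2]1[CH2:8][N:6](C)[N:1](C(=O)C(F)(F)F)[CH2:3]1`. As drawn, from left to right, this step is a 1,3-dipolar cycloaddition of an azomethine imine to an alkene.

In the azomethine imine, C8 is a methylene end with two hydrogens, and it is doubly bonded to N6. N6 carries a methyl group and a formal positive charge. Its neighbour N1 carries a formal negative charge, and its one other substituent is a carbonyl group that bears a trifluoromethyl group. In the alkene, C2 and C3 are the two carbons of the double bond. C2 carries one hydrogen and a dimethylamino group, whose nitrogen is bonded directly to it. C3 is a methylene end with two hydrogens and no other substituent.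

Now the bonds. C8-C2 forms, joining the methylene end of the azomethine imine to the carbon that bears the dimethylamino group. N1-C3 forms, joining the negatively charged nitrogen to the methylene end of the alkene. C8-N6 drops to a single bond, and C2-C3 drops to a single bond. The product contains a ring of five atoms: C2, C8, N6, N1 and C3. N6 and N1 are formally neutral in it, C8 and C3 are ring methylene groups, and C2 is a ring carbon with a defined configuration as drawn.

The geometries are those optimised in the gas phase, and a solvent model enters by single-point energies on them; a barrier is counted from the separated molecules; all barriers rest on electronic energies from B3LYP-D3(BJ)/def2-SVP. For this step the calculation gives a barrier of 11.6 kcal/mol in the gas phase and of 14.1 kcal/mol in a conductor-like polarizable continuum model of toluene: the change of medium shifts the barrier by +2.5 kcal/mol. With 222 steps of this class counted, eight of ten shifts lie from +0.8 kcal/mol to +2.6 kcal/mol, around a median of +1.6 kcal/mol; this step belongs to those counted and lies within that span. As for a further step of this class, add 1.6 kcal/mol to the value in the gas phase, and the result estimates that step's barrier in the conductor-like model of toluene; that estimate has a margin of 1.0 kcal/mol, the span's greatest distance from the median; the margin is as wide as the shift scatters in the class and says nothing of a model's accuracy; more than half of the median shift is margin here (1.0 kcal/mol of 1.6 kcal/mol): the direction carries to a further step, the size much less so. On the present step 11.6 kcal/mol plus 1.6 kcal/mol comes out at 13.2 kcal/mol; the calculation in the conductor-like model of toluene gives 14.1 kcal/mol; the gap, 0.9 kcal/mol, lies inside the margin; with nothing added the gap would be 2.5 kcal/mol.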